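On seeing `C[N:3]([CH3:4])[CH2:5][C:6](N)=O` drawn beside `[CH2:4]=[N+:3]([CH2-:5])C` and `N[CH:6]=O`, the forecaster thought of a hydrogen transfer coupled to a fragmentation. As drawn, H4 leaves the methyl carbon C4 and ends on the amide carbon C6. The bond C5-C6 breaks, and the molecule falls into two parts. The reacting atoms H4, C4, N3, C5 and C6 close a ring of five atoms at the transition state.

What would such a ring cost? The forecaster reasoned that a ring of five atoms would force the hydrogen through a bent passage. It reasoned that a wider cyclic array would be the comfortable one for a transfer of this kind. The forecaster judged the ylide product to be high in energy, since its negative charge would rest on a methylene carbon with no group to stabilise it. It thought that the carbon-carbon bond to be broken would be an ordinary single bond with nothing to weaken it, which is a mistake, since the lone pair on the neighbouring N3 can weaken that bond. The forecaster argued that C6 would be a poor acceptor of hydrogen, since the amide would have to give up part of its conjugation as H4 arrives. A very high barrier was therefore expected.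

Where on the path would the saddle point lie? The forecaster reasoned that a steep climb should give a transition state resembling the products. The carbon-carbon bond was expected to be largely broken there. The hydrogen was expected to be on its way from C4 to C6 with a stretched bond to C4. The forecaster thought that the hydrogen transfer would be the less advanced of the two coordinates.

How long is the breaking carbon-carbon bond? In the calculated geometries one finds C5-C6 at 1.54 Å at the reactant end of the path and then C5-C6 at 2.03 Å at the transition state. On this distance, the forecast of 2.15 Å for C5-C6 is 0.12 Å longer than the calculated value and counts as a hit.

How far has the hydrogen moved from C4? The calculation gives C4-H4 at 1.12 Å at the reactant end of the path and C4-H4 at 1.63 Å at the transition state. On this distance, the forecast of 1.40 Å for C4-H4 is 0.23 Å shorter than the calculated value. On the other side of the hydrogen the calculation gives C6-H4 at 1.28 Å, to be set beside C6-H4 at 1.12 Å at the product end of the path.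

What do the bond orders say about the same three bonds? A word on definitions comes in here: charges are IAO charges and bond orders are Wiberg bond orders in the IAO basis, at B3LYP-D3(BJ)/def2-SVP. By this measure, C6-H4 has made 68% of its change in bond order at the transition state, and C4-H4 has made 67% of its change in bond order. For the carbon-carbon bond, C5-C6 has made 53% of its change in bond order. In the calculation, the bond order of C4-H4 at the transition state, 0.31, is smaller than that of C5-C6, 0.44. On these bond orders, the forecast that the hydrogen transfer would be the less advanced coordinate does not hold. The two bonds from N3 to its reacting carbons also take part: the calculation gives C5-N3 with a bond order of 1.24 at the transition state and C4-N3 with a bond order of 1.27.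

Does the path pause anywhere? According to the calculation, along the path the bonds change in one stage.

Where does that place the saddle point? Over the whole set, the three forming and breaking bonds have made 63% of their change in bond order on average at the transition state. On the position of the transition state, the blind forecast that the transition state would be late holds: the saddle point is late.

How high is the climb? The convention comes before the energies: barriers are counted from the minimum at the reactant end of the path; unless something else is named they are given in electronic energy, in the gas phase, at ωB97M-V/def2-TZVP//B3LYP-D3(BJ)/def2-SVP. From end to end the calculation gives a reaction energy of 49.3 kcal/mol in electronic energy between the minima at the two ends of the path at ωB97M-V/def2-TZVP//B3LYP-D3(BJ)/def2-SVP in the gas phase. With three functionals on one geometry, the barrier in electronic energy above the minimum at the reactant end of the path in the gas phase, always with the saddle point and the minima on both sides as optimised at B3LYP-D3(BJ)/def2-SVP, comes to 66.2 kcal/mol at B3LYP-D3(BJ)/def2-SVP, 70.8 kcal/mol at M06-2X/def2-TZVP and 71.4 kcal/mol at ωB97M-V/def2-TZVP. On the height, the blind forecast of 78.0 kcal/mol for the barrier in electronic energy above the minimum at the reactant end of the path at ωB97M-V/def2-TZVP//B3LYP-D3(BJ)/def2-SVP in the gas phase lies 6.6 kcal/mol over the calculated value.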